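In the reactant `[H]/[O+]=[C:9](/[C-:5]=[NH+:8]\[N-:4]N)[O:2]C` the carbon C9 carries three neighbours: a protonated carbonyl oxygen, the methoxy oxygen O2 and the formally anionic carbon C5. C5 is joined to the iminium nitrogen N8. N8 is joined to the formally anionic nitrogen N4, which also bears an amino group. The product `C[O:2][N:4](N)[NH:8][C:5]#[C:9]O` has the methoxy group on N4 and a hydroxy group on an alkyne carbon. Two bonds change as drawn: N4-O2 forms and O2-C9 breaks. The atoms O2, C9, C5, N8 and N4 make up a ring of five atoms at the transition state, with the methoxy oxygen passed across it.

The forecaster reasoned that alkyne formation and the cancelling of the formal charges would pull C9 away from O2. It therefore expected the breaking bond to be stretched beyond its normal length while the new bond to nitrogen would be only partly made. The forecaster judged that the breaking bond would have given up more of its bond order than the forming bond would have acquired.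

The geometry comes next. The reactant minimum has O2-C9 at 1.35 Å at the reactant end of the path, and the saddle point shows N4-O2 at 2.04 Å and O2-C9 at 2.26 Å at the transition state. On the forming bond, the forecast of 1.90 Å for N4-O2 is 0.14 Å shorter than the calculated value and counts as a hit. On the breaking bond, the forecast of 2.00 Å for O2-C9 is 0.26 Å shorter than the calculated value. How far has each bond come? To fix the terms, by bond order is meant the Wiberg bond order in the IAO basis, by charge the IAO charge, at B3LYP-D3(BJ)/def2-SVP. The calculation gives a bond order of 0.36 for N4-O2 at the transition state and a bond order of 0.19 for O2-C9. In terms of progress, O2-C9 has covered 83% of the way to its product bond order, whereas N4-O2 has covered 39% of the way to its product bond order. As for the sequence, along the path N4-O2 lags behind O2-C9. On the balance between the two bonds, the blind forecast that O2-C9 would be further along than N4-O2 at the transition state holds: O2-C9 is further along than N4-O2 at the transition state. The carbon framework responds in the same step, and the calculation gives a bond order of 2.33 for C9-C5 at the transition state.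

The height of the barrier remains. The forecaster argued that the new nitrogen-oxygen bond would be weak and that the carbon-oxygen bond to be given up would be strong. It reasoned that the charge-separated reactant should be reactive but that the five-atom array would be geometrically awkward for a migrating oxygen. A convention is needed at this point: unless something else is named, an energy here is an electronic energy at M06-2X/def2-TZVP on geometries from B3LYP-D3(BJ)/def2-SVP in the gas phase, and a barrier is counted from the minimum at the reactant end of the path. The calculation gives a barrier in electronic energy above the minimum at the reactant end of the path at M06-2X/def2-TZVP//B3LYP-D3(BJ)/def2-SVP in the gas phase that comes to 60.9 kcal/mol. On this height, the blind forecast of 38.0 kcal/mol for the barrier in electronic energy above the minimum at the reactant end of the path at M06-2X/def2-TZVP//B3LYP-D3(BJ)/def2-SVP in the gas phase lies 22.9 kcal/mol under the calculated value. The step ends with a 28.8 kcal/mol reaction energy in electronic energy between the minima at the two ends of the path at M06-2X/def2-TZVP//B3LYP-D3(BJ)/def2-SVP in the gas phase.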